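`FC(F)(F)[C:8]#[N+:6][O-:7].O=[N+]([O-])/[CH:2]=[CH:4]/C(F)(F)F`

Two bonds have to be made: C8-C4 forms and O7-C2 forms. Nothing is cut outright. I start from `FC(F)(F)[C:8]#[N+:6][O-:7]` and `O=[N+]([O-])/[CH:2]=[CH:4]/C(F)(F)F`. In one molecule C8 carries a trifluoromethyl group and is joined to N6, which bears the oxide oxygen O7. In the other, C2 carries the nitro group and C4 a trifluoromethyl group. I join the ends. C8 goes to C4, O7 goes to C2. Then C8-N6 drops to a double bond. C4-C2 drops to a single bond. What I get is `O=[N+]([O-])[C@H:2]1[O:7][N:6]=[C:8](C(F)(F)F)[C@@H:4]1C(F)(F)F`, with the nitro group on the carbon next to the ring oxygen.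

At the saddle point the reacting atoms form a ring of five atoms: C8, N6, O7, C2, C4. I commit to that shape and move on to the energy.

Before any number I fix my convention: the level is B3LYP-D3(BJ)/def2-SVP in the gas phase and the energies are given in electronic energy, unless something else is named; a barrier is counted from the separated molecules. The saddle point and the minima on both sides were optimised there, and every other level is a single point on those structures.

What do I want to know? How far does the barrier of this one step differ once I change the level? Which way does each change go, and by how much? I leave these open and go through the levels by name.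

I keep the same functional and swap the basis set: in electronic energy in the gas phase, the change from B3LYP-D3(BJ)/def2-SVP to B3LYP-D3(BJ)/6-31G(d)//B3LYP-D3(BJ)/def2-SVP lowers the barrier, counted from the separated molecules, by 1.6 kcal/mol. Next level: in electronic energy in the gas phase, the change from B3LYP-D3(BJ)/def2-SVP to M06-2X/6-311+G(d,p)//B3LYP-D3(BJ)/def2-SVP raises the barrier, counted from the separated molecules, by 4.7 kcal/mol. Same family, other basis set: in electronic energy in the gas phase, the change from B3LYP-D3(BJ)/def2-SVP to M06-2X/def2-TZVP//B3LYP-D3(BJ)/def2-SVP raises the barrier, counted from the separated molecules, by 7.6 kcal/mol. On to the next name: in electronic energy in the gas phase, the change from B3LYP-D3(BJ)/def2-SVP to PBE0-D3(BJ)/def2-TZVP//B3LYP-D3(BJ)/def2-SVP raises the barrier, counted from the separated molecules, by 4.1 kcal/mol. One is left: in electronic energy in the gas phase, the change from B3LYP-D3(BJ)/def2-SVP to ωB97X-D/6-311+G(d,p)//B3LYP-D3(BJ)/def2-SVP raises the barrier, counted from the separated molecules, by 6.0 kcal/mol.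

Now the barriers themselves, in the same order. How high is the saddle point at each name? In full, keeping the structures of the saddle point and of the minima on both sides as B3LYP-D3(BJ)/def2-SVP gave them, the barrier in electronic energy above the separated molecules in the gas phase is 5.0 kcal/mol at B3LYP-D3(BJ)/def2-SVP, 3.5 kcal/mol at B3LYP-D3(BJ)/6-31G(d), 9.8 kcal/mol at M06-2X/6-311+G(d,p), 12.6 kcal/mol at M06-2X/def2-TZVP, 9.1 kcal/mol at PBE0-D3(BJ)/def2-TZVP and 11.0 kcal/mol at ωB97X-D/6-311+G(d,p).

And where does the step end up? The geometry's own level has a -47.9 kcal/mol reaction energy in electronic energy between the separate, relaxed molecules of the two sides at B3LYP-D3(BJ)/def2-SVP in the gas phase. With the other basis set I find a -51.1 kcal/mol reaction energy in electronic energy between the separate, relaxed molecules of the two sides at B3LYP-D3(BJ)/6-31G(d)//B3LYP-D3(BJ)/def2-SVP in the gas phase. Then comes a -54.0 kcal/mol reaction energy in electronic energy between the separate, relaxed molecules of the two sides at M06-2X/6-311+G(d,p)//B3LYP-D3(BJ)/def2-SVP in the gas phase. Beside it stands a -50.6 kcal/mol reaction energy in electronic energy between the separate, relaxed molecules of the two sides at M06-2X/def2-TZVP//B3LYP-D3(BJ)/def2-SVP in the gas phase. The next single point yields a -49.5 kcal/mol reaction energy in electronic energy between the separate, relaxed molecules of the two sides at PBE0-D3(BJ)/def2-TZVP//B3LYP-D3(BJ)/def2-SVP in the gas phase. I close the row with a -50.7 kcal/mol reaction energy in electronic energy between the separate, relaxed molecules of the two sides at ωB97X-D/6-311+G(d,p)//B3LYP-D3(BJ)/def2-SVP in the gas phase.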